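`CC[C@@]1(C)C[C@H:8]2[CH:6]=[N:9][C@@H:7]1[N:2]=[N:1]2`

Two bonds have to break, C8-N1 and N2-C7, in `CC[C@@]1(C)C[C@H:8]2[CH:6]=[N:9][C@@H:7]1[N:2]=[N:1]2>>CC[C@@]1(C)C[CH:8]=[CH:6][N:9]=[CH:7]1.[N:1]#[N:2]`.

The step drawn here, read from left to right, is a retro-Diels-Alder loss of dinitrogen from the bicyclic adduct of an azine and an alkene.

What is the reactant? Its two bridgehead carbons, C7 and C8, are joined by three bridges of two atoms each: N2 and N1, doubly bonded to each other; N9 and C6, also doubly bonded to each other; and a quaternary carbon with a methylene. Each ring of the drawn bicycle has six atoms.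

What sits at the reacting atoms? C7 bears a hydrogen and the quaternary carbon, which carries a methyl and an ethyl group. C8 bears a hydrogen and the methylene. C6 bears a hydrogen.

What is made? Between atoms that were apart, nothing. N1 and N2 leave as dinitrogen, with N1-N2 now a triple bond. In the six-membered ring that remains, C8-C6 rises to a double bond, C7-N9 rises to a double bond, and N9-C6 drops to a single bond.

Counted from the reactant at its lowest located minimum: electronic energies, gas phase, geometries from B3LYP-D3(BJ)/def2-SVP throughout.

The barrier of this step: 8.2 kcal/mol at B3LYP-D3(BJ)/def2-SVP; 7.2 kcal/mol at B3LYP-D3(BJ)/def2-TZVP; the move, -1.0 kcal/mol.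

Over 376 steps of the class, computed alike, that change has a median of -1.3 kcal/mol; its middle eight tenths run from -1.5 kcal/mol to -1.1 kcal/mol: this step lies over the upper end of that span.

What carries over to a next step computed alike is the barrier at B3LYP-D3(BJ)/def2-SVP plus the class's median, with an allowance of 0.2 kcal/mol, as an estimate of the barrier at B3LYP-D3(BJ)/def2-TZVP: eight of ten or more of the counted steps lay inside.

With nothing added this step's barriers at B3LYP-D3(BJ)/def2-SVP and at B3LYP-D3(BJ)/def2-TZVP lie 1.0 kcal/mol apart; adding the median gives 6.9 kcal/mol and leaves 0.3 kcal/mol: outside the allowance.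

This step belongs to the 376 steps counted.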